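Two molecules stand on the left of the reaction as drawn: `[BH3-:8][NH3+:5].COC[C:9](C(OC)OC)=[O:3]>>[BH2:8][NH2:5].COC[C@H:9](C(OC)OC)[OH:3]`. The first, `[BH3-:8][NH3+:5]`, has B8 and N5 bonded to each other, with a formal negative charge on B8 and a formal positive charge on N5. Each of these two atoms bears three hydrogens, and on each, one of the three moves and is named here after the atom it starts on: H8 on B8, H5 on N5. The second, `COC[C:9](=[O:3])C(OC)OC`, has its reacting atoms in the carbonyl group, with C9 double-bonded to O3; neither of these two atoms bears a hydrogen as drawn. Next to C9 sit two carbon substituents, a methoxymethyl group on one side and a dimethoxymethyl group on the other.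

The step drawn here, read from left to right, is a transfer of two hydrogens from an amine borane to a carbonyl group.

The drawing fixes which bonds have to change. H5-O3 and H8-C9 form, H5-N5 and B8-H8 break, and C9-O3 drops to a single bond. On the right stand `[BH2:8][NH2:5]`, with B8 and N5 still bonded and the formal charges gone, and `COC[C@@H:9]([OH:3])C(OC)OC`, in which C9 carries the former H8 and O3 carries the former H5. The two hydrogens thus start on neighbouring atoms and end on neighbouring atoms. What the drawing leaves open is the path itself, and for that the calculation is needed.

Barriers are counted from the complex of the two partners; unless something else is named they are given in electronic energy, in the gas phase, at B3LYP-D3(BJ)/def2-SVP. Bond orders are Wiberg bond orders in the IAO basis and charges are IAO charges.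

The atoms to look at along the path are H5 and H8, each with the bond it has and the bond it is to gain. At 25% of the stretch of the path in which the bonds change the electronic energy at B3LYP-D3(BJ)/def2-SVP in the gas phase is 8.1 kcal/mol above the complex of the two partners, with H5-O3 at 1.69 Å (bond order 0.10), H8-C9 at 1.91 Å (0.09), H5-N5 at 1.04 Å (0.80), B8-H8 at 1.23 Å (0.85).

Where does the transition state lie? The transition state comes at 50% of the stretch of the path in which the bonds change. How high does it stand? The computed path has a barrier of 11.5 kcal/mol in electronic energy above the complex of the two partners at B3LYP-D3(BJ)/def2-SVP in the gas phase. Right beside it stands a barrier of 14.7 kcal/mol in electronic energy above the complex of the two partners at ωB97M-V/def2-TZVP//B3LYP-D3(BJ)/def2-SVP in the gas phase. How far have the four forming and breaking bonds moved at that point? The four forming and breaking bonds have made 38% of their change in bond order at the transition state, on average: by that measure (under 40% early, over 60% late) it is early; where it lies on the way, in per cent of the stretch, is another measure. Around H8, at the transition state, B8-H8 and H8-C9 are about equally far along. The path has a single stage.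

Then attention goes back to H8 and H5. At 74% of the stretch of the path in which the bonds change the electronic energy at B3LYP-D3(BJ)/def2-SVP in the gas phase is 3.4 kcal/mol below the complex of the two partners, with H5-O3 at 0.99 Å (bond order 0.73), H8-C9 at 1.12 Å (0.79), H5-N5 at 1.65 Å (0.15), B8-H8 at 1.65 Å (0.14).

The point at 74% of that stretch is not the path's end: its energy stands 15.9 kcal/mol above the minimum at the product end of the path. The calculation gives a reaction energy in electronic energy between the minima at the two ends of the path at B3LYP-D3(BJ)/def2-SVP in the gas phase that comes to -19.3 kcal/mol.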